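`CC(C)/[CH:4]=[S+:7]/[O-:5].C[C:9](C)=[CH:3]OC(F)(F)F>>CC(C)[C@@H:4]1[S:7][O:5][C:9](C)(C)[C@@H:3]1OC(F)(F)F`

`CC(C)/[CH:4]=[S+:7]/[O-:5].C[C:9](C)=[CH:3]C=O>>CC(C)[C@@H:4]1[S:7][O:5][C:9](C)(C)[C@@H:3]1C=O`

Read from left to right, both reactions drawn here are of one class: each is a 1,3-dipolar cycloaddition of a sulfine (a thiocarbonyl oxide) to an alkene.

The single change between the two structures is the group on C3 of the alkene: trifluoromethoxy in the trifluoromethoxy member, formyl in the formyl member. In the trifluoromethoxy member, C3 carries an oxygen, and that oxygen carries a carbon with three fluorines. In the formyl member, C3 carries a carbonyl carbon with its own hydrogen. Everything else in the drawings is shared.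

Note to self on the sulfine, identical in both members: C4 bears a hydrogen and an isopropyl group and is double-bonded to S7, which has the formal plus charge. O5 is bonded to S7 and has the formal minus charge. The ends of the dipole are C4 and O5, with S7 as its middle atom. In the alkene, the double bond joins C3 and C9; C9 carries two methyl groups, and C3 carries one hydrogen plus the varied group.

Two bonds form in each member: C4-C3 and O5-C9. C4-S7 drops to a single bond, and C3-C9 drops to a single bond. No bond is drawn as breaking. The varied group is attached directly to a reacting atom: C3 is one end of the new C4-C3 bond.

Each product is an uncharged five-membered ring of single bonds, running C4, S7, O5, C9, C3 and back to C4. In it, C4 carries the isopropyl group, C9 the two methyl groups and C3 the varied group, with C3 and C4 drawn as defined stereocentres.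

Two barriers that lie 1.0 kcal/mol or less apart count as too close to call; the zero of both barriers is the separated molecules; the energies at both levels rest on the geometries optimised at B3LYP-D3(BJ)/def2-SVP; the numbers compared are electronic energies in the gas phase.

The barriers at B3LYP/def2-SVP are 18.1 kcal/mol for the trifluoromethoxy member and 14.7 kcal/mol for the formyl member; the formyl member's is the lower by 3.4 kcal/mol.

At B3LYP-D3(BJ)/def2-SVP the calculation gives 6.6 kcal/mol for the trifluoromethoxy member and 3.0 kcal/mol for the formyl member: the formyl member has the lower barrier, by 3.6 kcal/mol.

With the change of level the trifluoromethoxy member's barrier moves by -11.5 kcal/mol and the formyl member's by -11.7 kcal/mol; taken as the formyl member's barrier less the trifluoromethoxy member's, the gap is -3.4 kcal/mol at B3LYP/def2-SVP and -3.6 kcal/mol at B3LYP-D3(BJ)/def2-SVP, a move of 0.2 kcal/mol.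

With 435 pairs of 354 reactions of this class counted, by size, the median move is 10.2 kcal/mol for a barrier and 0.6 kcal/mol for a gap, and eight gaps of ten move by 1.1 kcal/mol or less; of the 280 pairs whose gap is called at B3LYP/def2-SVP, the order at B3LYP-D3(BJ)/def2-SVP is the same in 250, the reverse in none and too close to call in 30; this pair is one of those counted.

If a further pair of this class is in question, take the gap at B3LYP/def2-SVP as the estimate of the gap at B3LYP-D3(BJ)/def2-SVP, usually to within 1.1 kcal/mol; a barrier by itself moves by 10.2 kcal/mol in the median, at least twice as far as a gap (0.6 kcal/mol); these numbers are on the change of level alone, not on how true either level is.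

With 0.2 kcal/mol, the move of this pair's gap lies within the allowance of 1.1 kcal/mol; the pair's order holds: the formyl member has the lower barrier at B3LYP/def2-SVP and at B3LYP-D3(BJ)/def2-SVP.

How often such an estimate holds was counted on some computed cases of the class; for further cases it may hold less often.

A basis as small as def2-SVP describes oxidised sulfur poorly. B3LYP-D3(BJ)/def2-SVP puts the barriers too low: on the same geometries ωB97M-V/def2-TZVP gives 17.8 kcal/mol for the trifluoromethoxy member and 13.3 kcal/mol for the formyl member.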